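Look at what you are given: `C[Si](C)(C)/[C:2]([CH3:6])=[CH:7]/[CH:1]=[O:9]>>C[Si](C)(C)[C:2](=[CH2:6])/[CH:7]=[CH:1]\[OH:9]`. What sits on and next to the reacting atoms? C6 is a methyl carbon, and it hangs on C2, which also carries a trimethylsilyl group. C2 is double-bonded to C7, a carbon with one hydrogen. C7 is joined by a single bond to C1, the aldehyde carbon, and C1 carries one hydrogen and the double-bonded oxygen O9. The step drawn here, read from left to right, is a [1,5] sigmatropic shift of hydrogen from a methyl group, cis to the carbonyl group, to the oxygen of an enone or enal, giving a dienol. Which bonds change? The H6-C6 bond breaks and the H6-O9 bond forms. C2-C7 drops to a single bond and C1-O9 drops to a single bond, while C6-C2 rises to a double bond and C7-C1 rises to a double bond. What is new at the two ends? C6 is now a methylene end, and O9 bears the former H6 as a hydroxyl group. In this class one molecule passes through the saddle point; level, geometries and harmonic frequencies: B3LYP-D3(BJ)/def2-SVP; an ideal gas, 298.15 K, 1 atm; barriers count from the reactant at its lowest located minimum. Three terms lead from the electronic barrier to the free energy of activation: zero-point energy, thermal enthalpy, and minus the temperature times the entropy, each as a change. This step's barrier is 27.8 kcal/mol in electronic energy and 25.7 kcal/mol in free energy: a correction of -2.1 kcal/mol. The median of the corrections over 225 counted steps of this class is -1.6 kcal/mol; between -2.0 kcal/mol and -1.2 kcal/mol lie four of five; the step told here lies under that range. A margin of 0.4 kcal/mol around the electronic barrier less 1.6 kcal/mol took in at least four in five of these steps: keep it for a further step. Tried on this step: 27.8 kcal/mol with 1.6 kcal/mol taken off comes to 26.2 kcal/mol; the calculation gives 25.7 kcal/mol: 0.5 kcal/mol off, outside the margin.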